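`C[C:9](C[CH:6]=O)=[C:8](N)N`

Two amino groups sit on C8, a methyl group and a methylene carbon sit on C9, and that methylene carbon links C9 to C6, an aldehyde carbon bearing H6 and a doubly bonded oxygen, in the reaction `C[C:9](C[CH:6]=O)=[C:8](N)N>>C[C@:9]1([CH:8](N)N)C[C:6]1=O`. In this step a carbon-carbon bond forms, a carbon-hydrogen bond forms, a carbon-hydrogen bond breaks and a carbon-carbon double bond becomes a single bond; the steps of its class, steps that start from one molecule, taken from a public data set and computed anew, all share this pattern of bonds between the same elements. The class takes in which changing bonds share an atom and leaves out all else in a structure; in size the members go up to 9 non-hydrogen atoms. The reactant is one open-chain molecule, with the aldehyde group at one end and the carbon-carbon double bond C8-C9 at the other. In the step the C6-H6 bond breaks and the C8-H6 bond forms, which carries this hydrogen from the aldehyde carbon to the carbon with the amino groups. C6 takes up a new partner in place of H6 as the C9-C6 bond forms, and C8-C9 drops to a single bond. At the saddle point the reacting atoms C6, H6, C8 and C9 make up a ring of four atoms. The product `C[C@:9]1([CH:8](N)N)C[C:6]1=O` holds a new three-membered carbon ring of C9, C6 and the methylene carbon. In that ring C6 is a ketone carbon, and C9 is a stereocentre bearing the methyl group and C8, which now carries the former H6 beside its two amino groups. Barriers from the minimum at the reactant end of the path, in electronic energy, in the gas phase, on geometries optimised at B3LYP-D3(BJ)/def2-SVP. From B3LYP/def2-SVP to B3LYP-D3(BJ)/def2-SVP this step's barrier goes from 65.3 kcal/mol to 65.2 kcal/mol: by -0.1 kcal/mol. The class's own record, 53 steps computed alike: a median move of +0.1 kcal/mol, eight of ten from -0.6 kcal/mol to +0.7 kcal/mol: this step lies inside that span. A small median move, +0.1 kcal/mol: the allowance is what to mind; for a next step of this class computed alike, add the class's median to its barrier at B3LYP/def2-SVP and allow 0.7 kcal/mol either way for the barrier at B3LYP-D3(BJ)/def2-SVP: in the class itself that held for eight of ten or more of the steps. If nothing is added, this step's barrier at B3LYP/def2-SVP is 0.1 kcal/mol off the one at B3LYP-D3(BJ)/def2-SVP; with the median added the sum reads 65.4 kcal/mol and misses by 0.2 kcal/mol: within the allowance; on this step the median added makes the miss larger, not smaller. This step is one of the 53 steps counted.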